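`F[C:6]([CH:4]=[CH2:1])=[CH2:5].COC(=O)[C:9](F)=[CH2:7]`

The ring where the bonds change has six atoms; going round it, they are C1, C4, C6, C5, C7, C9, and back to C1. Four of them come from the diene `F[C:6]([CH:4]=[CH2:1])=[CH2:5]` and two from the alkene `COC(=O)[C:9](F)=[CH2:7]`. The transition state on this path is exo, with the diene s-cis.

What each partner brings: the diene is a chain of four carbons with two double bonds, running C1, C4, C6, C5. C1 and C5 are its methylene ends, C4 carries one hydrogen, and C6 carries a fluorine. The alkene has a methylene end, C7, and a second end, C9, which has no hydrogen. C9 carries a fluorine and a methyl ester group, attached through the ester's carbonyl carbon.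

Now the bonds. C1-C9 forms, joining one end of the diene to the substituted end of the alkene. C5-C7 forms, joining the other end of the diene to the methylene end of the alkene. C1-C4 drops to a single bond. C6-C5 drops to a single bond. C9-C7 drops to a single bond. C4-C6 rises to a double bond. Every atom of both molecules stays in the product.

The product is `COC(=O)[C@:9]1(F)[CH2:1][CH:4]=[C:6](F)[CH2:5][CH2:7]1`, a six-membered carbocycle with one double bond in the ring. The fluorine on C6 now stands on a carbon of that double bond, and the hydrogen on C4 stands on the other. C9 keeps its fluorine and its ester group and is now bonded to the ring carbons C1 and C7. It is a stereocentre, drawn with one configuration. C1, C5 and C7 are ring methylene groups. C9 and C6 lie across the ring from each other, with C1 and C4 on one path between them and C7 and C5 on the other.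

38 reactions that we have computed ourselves make up a card of this reaction's class: each, as drawn, a Diels-Alder reaction, each with a path that joins its two ends; all of them are computed here along the path that puts the dienophile's carbonyl, cyano or nitro group exo (away from the diene's inner carbons) and places the carbon that bears it 1,4 to the diene's substituted carbon on the new ring, and pair a 2-substituted open-chain diene with a 1,1-disubstituted alkene. A barrier counts from the separated molecules; all energies are electronic, at ωB97M-V/def2-TZVP//B3LYP-D3(BJ)/def2-SVP in the gas phase. The card's barriers have a median of 16.8 kcal/mol; eight of ten lie between 14.9 kcal/mol and 18.5 kcal/mol. Tried on its own members, each left out in turn, the median of the others misses the calculated barrier by 1.4 kcal/mol on the mean; 82% of these estimates lie within two kcal/mol. Made without this reaction, the estimate is 16.6 kcal/mol. Its calculated barrier is 20.1 kcal/mol. That lies over the upper end of the span of the card's middle eight tenths. At 3.5 kcal/mol too low, the estimate's miss is larger than the card's mean error of 1.4 kcal/mol. At the saddle point, for C1-C9 eight of ten of the card's reactions have 2.51 Å to 2.79 Å, the card estimates 2.62 Å, and the calculation gives 2.45 Å; for C5-C7 eight of ten of the card's reactions have 1.99 Å to 2.09 Å, the card estimates 2.03 Å, and the calculation gives 2.10 Å. The saddle point is early, judged by how far the bond changes have come.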